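`COC[C@H]1[C@H](C(=O)OC)[C@H:3]2[N:4]=[N:8][C@@H:1]1[CH:7]=[N:5]2`

Start with what sits where. C3 carries N4 and N5 and is joined to the ring carbon bearing the methyl ester group. C1 carries N8 and C7 and is joined to the ring carbon bearing the methoxymethyl group. Those two ring carbons are bonded to each other and form the saturated bridge of the bicyclic skeleton. N4 and N8 are joined by a double bond, as are C7 and N5. The reaction as drawn is `COC[C@H]1[C@H](C(=O)OC)[C@H:3]2[N:4]=[N:8][C@@H:1]1[CH:7]=[N:5]2>>COC[C@H]1[C@H](C(=O)OC)[CH:3]=[N:5][CH:7]=[CH:1]1.[N:8]#[N:4]`. As drawn, from left to right, this step is a retro-Diels-Alder loss of dinitrogen from the bicyclic adduct of an azine and an alkene. Two bonds break, C1-N8 and N4-C3, and N4 and N8 leave as dinitrogen. C3-N5 rises to a double bond, N5-C7 drops to a single bond, C1-C7 rises to a double bond, and N4-N8 rises to a triple bond. The ring that stays is `COC[C@@H]1C=CN=C[C@H]1C(=O)OC`, with six ring atoms.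

From these structures the forecaster reasoned that the two breaking bonds would differ. It reasoned that the lone pair on N5 should help C3 as N4-C3 stretched, and that C7 should give C1 only weaker help. The forecaster concluded that N4-C3 would change before C1-N8. It expected a single transition state with no intermediate, since a stepwise diradical route should cost more with dinitrogen as the leaving fragment. The forecaster thought that an azo bridge should need a push to leave, and that the conjugation gained through the imine bridge and the ester would lower that cost, though it was mistaken about the ester, which sits on a saturated carbon and cannot join that conjugation. It reasoned that the energy released should bring the transition state forward, but that the two bonds would still need to stretch. The forecaster concluded that the transition state would be central.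

Now the path, from the reactant end onward. For the energies, energies are given in electronic energy at B3LYP-D3(BJ)/def2-SVP in the gas phase, unless something else is named, and a barrier is counted from the minimum at the reactant end of the path. For the bonds, bond orders are Wiberg bond orders in the IAO basis. Where does the transition state lie? The transition state comes at 27% of the stretch of the path in which the bonds change. At that spot the atoms to watch are C1, N8, N4 and C3: 27% into the stretch of the path in which the bonds change, the electronic energy at B3LYP-D3(BJ)/def2-SVP in the gas phase stands at 8.2 kcal/mol above the minimum at the reactant end of the path; C1-N8 is 1.87 Å long (bond order 0.55), N4-C3 is 1.79 Å long (0.59). The blind forecast that the transition state would be central does not hold: the two breaking bonds have made 39% of their change in bond order at the transition state, on average: by that measure (under 40% early, over 60% late) it is early; where it lies on the way, in per cent of the stretch, is another measure.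

How do the two breaking bonds share the work? At the transition state, C1-N8 and N4-C3 are about equally far along. For each bond on its own, C1-N8 reaches half of its change at 33% of the stretch of the path in which the bonds change, and N4-C3 reaches half of its change at 35% of that stretch. The sequence: the blind forecast that N4-C3 would change before C1-N8 along the path stays open: the calculation does not settle it. For the shape of the path, the forecast that the path would run in one stage holds: the path has a single stage.

How high is the climb? The calculation gives a barrier of 11.8 kcal/mol in electronic energy above the minimum at the reactant end of the path at ωB97M-V/def2-TZVP//B3LYP-D3(BJ)/def2-SVP in the gas phase. The path itself carries a barrier of 8.2 kcal/mol in electronic energy above the minimum at the reactant end of the path at B3LYP-D3(BJ)/def2-SVP in the gas phase. The blind forecast of 29.0 kcal/mol for the barrier in electronic energy above the minimum at the reactant end of the path at B3LYP-D3(BJ)/def2-SVP in the gas phase lies 20.8 kcal/mol over the calculated value.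

Now look again at C1-N8 and N4-C3: 99% into the stretch of the path in which the bonds change, the electronic energy at B3LYP-D3(BJ)/def2-SVP in the gas phase stands at 20.0 kcal/mol below the minimum at the reactant end of the path; C1-N8 is 2.59 Å long (bond order 0.04), N4-C3 is 2.48 Å long (0.05). At 99% of that stretch the path is not yet at its end: the energy there lies 12.2 kcal/mol above the minimum at the product end of the path. Overall the step shows a reaction energy in electronic energy between the minima at the two ends of the path at B3LYP-D3(BJ)/def2-SVP in the gas phase that comes to -32.2 kcal/mol.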